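A: How high is the barrier of this step, and how far does the number differ from one level of theory to the next?

B: Let us start with the drawing and work forward from there: `c1ccc([N-:4][N+:7]#[CH:8])cc1.CC[N:1]=[C:2]=[S:5]>>CC/[N:1]=[c:2]1\[n:4](-c2ccccc2)[n:7][cH:8][s:5]1`. In the left-hand molecule, N4 carries the phenyl group and a formal negative charge. It is bonded to N7, which carries a formal positive charge, and N7 is triply bonded to C8, which bears one hydrogen. In the other molecule, N1 carries the ethyl group and is doubly bonded to C2, and C2 is doubly bonded to S5. Two bonds form, C8-S5 and N4-C2. In the product, N4, N7, C8, S5 and C2 make a five-membered ring, the phenyl group stays on N4, and N1 with its ethyl group stands outside the ring on C2.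

As drawn, from left to right, this step is a 1,3-dipolar cycloaddition of a nitrile imine to an isothiocyanate.

The saddle point and the minima on both sides were optimised at B3LYP-D3(BJ)/def2-SVP, and each other level named below is a single point on those geometries. At the saddle point, five of the six labelled atoms form a ring, and the N1-C2 bond, which is drawn double on both sides and changes only in its computed order, lies outside it.

Now your question splits in two. How high does the saddle point stand above the separate molecules? And what energy separates the two sides of the step?

Here is the convention for what comes next: unless something else is named, barriers are counted from the separated molecules and given in electronic energy, in the gas phase, at B3LYP-D3(BJ)/def2-SVP. For the climb to the saddle point, the calculation gives a barrier of 6.7 kcal/mol in electronic energy above the separated molecules at B3LYP-D3(BJ)/def2-SVP in the gas phase. Across the whole step, it gives a reaction energy that comes to -45.6 kcal/mol in electronic energy between the separate, relaxed molecules of the two sides at B3LYP-D3(BJ)/def2-SVP in the gas phase.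

Next, take M06-2X/def2-TZVP. Single points on those geometries yield a barrier of 11.6 kcal/mol in electronic energy above the separated molecules at M06-2X/def2-TZVP//B3LYP-D3(BJ)/def2-SVP in the gas phase. For the two sides of the step, the result is a reaction energy that comes to -48.1 kcal/mol in electronic energy between the separate, relaxed molecules of the two sides at M06-2X/def2-TZVP//B3LYP-D3(BJ)/def2-SVP in the gas phase. Going from B3LYP-D3(BJ)/def2-SVP to M06-2X/def2-TZVP//B3LYP-D3(BJ)/def2-SVP, in electronic energy in the gas phase, raises the barrier, counted from the separated molecules, by 4.9 kcal/mol.

The remaining level is ωB97M-V/def2-TZVP. Single points on the same geometries provide a barrier of 9.4 kcal/mol in electronic energy above the separated molecules at ωB97M-V/def2-TZVP//B3LYP-D3(BJ)/def2-SVP in the gas phase. Between reactants and product, we find a reaction energy that comes to -53.4 kcal/mol in electronic energy between the separate, relaxed molecules of the two sides at ωB97M-V/def2-TZVP//B3LYP-D3(BJ)/def2-SVP in the gas phase. Going from B3LYP-D3(BJ)/def2-SVP to ωB97M-V/def2-TZVP//B3LYP-D3(BJ)/def2-SVP, in electronic energy in the gas phase, raises the barrier, counted from the separated molecules, by 2.7 kcal/mol.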